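`Clc1ccc([C:6]#[N+:5][S-:8])cc1.C[C:9]#[CH:1]`

Two new bonds have to be made in this step, C6-C1 and S8-C9: `Clc1ccc([C:6]#[N+:5][S-:8])cc1.C[C:9]#[CH:1]>>C[c:9]1[s:8][n:5][c:6](-c2ccc(Cl)cc2)[cH:1]1`. Nothing has to be broken outright as drawn; the triple bonds C6-N5 and C1-C9 both end up as bonds inside the ring.

As drawn, from left to right, this step is a 1,3-dipolar cycloaddition of a nitrile sulfide to an alkyne.

Read the two molecules in turn, the way you read any scheme. `Clc1ccc([C:6]#[N+:5][S-:8])cc1` carries the chlorophenyl group on C6, and C6 is triple-bonded to N5, which bears a formal positive charge. N5 in turn holds S8, which bears a formal negative charge. In `C[C:9]#[CH:1]`, C1 is the alkyne carbon with the hydrogen on it and C9 is the alkyne carbon with the methyl group. C6 and S8 are the two ends of a three-atom chain, and C1 and C9 are the two ends of the alkyne. So the pairing as drawn is C6 with C1 and S8 with C9. That puts the methyl group on the ring carbon next to sulfur and the chlorophenyl group on the ring carbon next to nitrogen, with C1 and its hydrogen between them. The chlorine on the benzene ring is drawn the same on both sides. The product, `Cc1cc(-c2ccc(Cl)cc2)ns1`, has a five-membered ring holding three carbons, one nitrogen and one sulfur.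

For the numbers here, energies are given in electronic energy at B3LYP-D3(BJ)/def2-SVP in the gas phase, unless something else is named, and a barrier is counted from the complex of the two partners. Also, the bond orders are of Wiberg's kind, in the IAO basis.

The atoms to watch are C6 and C1, and S8 and C9. 2% into the stretch of the path in which the bonds change, the electronic energy at B3LYP-D3(BJ)/def2-SVP in the gas phase stands at 10.2 kcal/mol above the complex of the two partners; C6-C1 is 2.53 Å long (bond order 0.07), S8-C9 is 3.01 Å long (0.06).

Where does the transition state lie? The transition state comes at 21% of the stretch of the path in which the bonds change, and judged by how far the bond changes have come, the transition state is early.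

How high is that point on the path? The climb comes out as a barrier of 13.8 kcal/mol in electronic energy above the complex of the two partners at B3LYP-D3(BJ)/def2-SVP in the gas phase. Beside it stands a barrier of 16.6 kcal/mol in electronic energy above the complex of the two partners at ωB97M-V/def2-TZVP//B3LYP-D3(BJ)/def2-SVP in the gas phase. Along the path the bonds change in one stage.

Now back to C6-C1 and S8-C9, on the other side of the transition state. 51% into the stretch of the path in which the bonds change, the electronic energy at B3LYP-D3(BJ)/def2-SVP in the gas phase stands at 5.7 kcal/mol below the complex of the two partners; C6-C1 is 1.77 Å long (bond order 0.81), S8-C9 is 2.57 Å long (0.61). At 51% of that stretch the path is not yet at its end: the energy there lies 68.0 kcal/mol above the minimum at the product end of the path. The calculation gives a -73.7 kcal/mol reaction energy in electronic energy between the minima at the two ends of the path at B3LYP-D3(BJ)/def2-SVP in the gas phase.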